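`C[C:9](C)=[N+:1](C1CC1)[BH3-:6]`

One group differs between these two reactions: the substituent on N1 is a cyclopropyl ring in one and a phenyl ring in the other. The cyclopropyl member is drawn as `C[C:9](C)=[N+:1](C1CC1)[BH3-:6]>>C[CH:9](C)[N:1](C1CC1)[BH2:6]`, and the phenyl member as `C[C:9](C)=[N+:1](c1ccccc1)[BH3-:6]>>C[CH:9](C)[N:1](c1ccccc1)[BH2:6]`. The drawings show what happens in both: H6 leaves B6 and arrives on C9, B6-H6 breaks, H6-C9 forms, and C9-N1 drops to a single bond. The formal charges on N1 and B6 are gone in the product. The varied group touches neither B6 nor C9 directly. It stands on N1, the neighbour of both atoms that exchange H6.

A sceptic has three things to ask about this group. Does the swap touch the barrier at all, and by how much? What do the two transition states look like? Does the swap reach the end of the step? The drawings answer none of these.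

A barrier needs a convention to be counted in. Energies are given in electronic energy at ωB97M-V/def2-TZVP//B3LYP-D3(BJ)/def2-SVP in the gas phase, unless something else is named, and a barrier is counted from the reactant at its lowest located minimum. Taking the two rings in turn, going from the cyclopropyl member to the phenyl member raises the barrier in electronic energy above the reactant at its lowest located minimum at ωB97M-V/def2-TZVP//B3LYP-D3(BJ)/def2-SVP in the gas phase by 2.0 kcal/mol, from 23.8 kcal/mol to 25.8 kcal/mol.

That number is a difference between two saddle points, and it still has to be asked what those saddle points look like. A measure of bond change comes in here: the bond orders are of Wiberg's kind, in the IAO basis, at B3LYP-D3(BJ)/def2-SVP. Where on the path does each transition state stand? The transition state is early in both members. The group stands on N1, and C9, the neighbour of N1, takes up H6. How far has H6-C9 come in each member? B6-H6 is the next bond to check, at the other neighbour of N1: how far has it gone in each member, and how evenly do the two bonds change? The two members are about the same in the mean share of their change in bond order that the two forming and breaking bonds have made, the share of its change in bond order that H6-C9 has made, the share of its change in bond order that B6-H6 has made and the synchronicity, all at the transition state.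

That leaves the end of the path, where N1 carries B6, C9 and the varied ring. Does the swap show in the energy of the step as a whole? In the calculation, the reaction energy in electronic energy between the reactant and the product, each at its lowest located minimum at ωB97M-V/def2-TZVP//B3LYP-D3(BJ)/def2-SVP in the gas phase for the cyclopropyl member, -24.0 kcal/mol, and that for the phenyl member, -24.2 kcal/mol, are about the same.

One doubt remains: does the gap between the barriers hang on the method? Computed with the method that supplied the geometries, the barrier in electronic energy above the reactant at its lowest located minimum at B3LYP-D3(BJ)/def2-SVP in the gas phase for the cyclopropyl member, 25.4 kcal/mol, and that for the phenyl member, 25.9 kcal/mol, are about the same.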